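A: Here is the step as drawn: `COC/[CH:5]=[CH:7]/[CH2:8][SiH3:9]>>COC[C@H:5]([CH:7]=[CH2:8])[SiH3:9]`. On the left, the silyl group, with Si9 carrying three hydrogens, sits on the methylene carbon C8. C8 stands next to the double bond between C7 and C5, and C5 carries the methoxymethyl group.

B: Does the oxygen of that group sit on a reacting atom?

A: It stands two bonds from C5 in the drawing, with a methylene carbon between them. On the right, Si9 sits on C5, beside the methoxymethyl group, and C8 is now a methylene end of the double bond to C7.

B: Then which bonds change as drawn?

A: Si9-C5 forms and Si9-C8 breaks. C8-C7 rises to a double bond, and C7-C5 drops to a single bond. The step drawn here, read from left to right, is a 1,3-silyl shift of an allylsilane.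

B: Where do the geometries come from?

A: The saddle point and the minima on both sides were optimised at B3LYP-D3(BJ)/def2-SVP. Every other level here is a single point on those geometries.

B: So two questions are open. How high is the barrier for carrying silicon from C8 to C5, and how far does the number differ from level to level?

A: Start at the geometry's own level. Energies are given in electronic energy at B3LYP-D3(BJ)/def2-SVP in the gas phase, unless something else is named, and a barrier is counted from the reactant at its lowest located minimum. The calculation finds a barrier of 49.2 kcal/mol in electronic energy above the reactant at its lowest located minimum at B3LYP-D3(BJ)/def2-SVP in the gas phase. The step comes with a 1.0 kcal/mol reaction energy in electronic energy between the separate, relaxed molecules of the two sides at B3LYP-D3(BJ)/def2-SVP in the gas phase.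

B: What does M06-2X/6-311+G(d,p) give for this saddle point?

A: That single point yields a barrier of 47.6 kcal/mol in electronic energy above the reactant at its lowest located minimum at M06-2X/6-311+G(d,p)//B3LYP-D3(BJ)/def2-SVP in the gas phase. For the two ends of the step it yields a 1.2 kcal/mol reaction energy in electronic energy between the separate, relaxed molecules of the two sides at M06-2X/6-311+G(d,p)//B3LYP-D3(BJ)/def2-SVP in the gas phase. Set against B3LYP-D3(BJ)/def2-SVP, M06-2X/6-311+G(d,p)//B3LYP-D3(BJ)/def2-SVP lowers the barrier, counted from the reactant at its lowest located minimum, by 1.6 kcal/mol, both in electronic energy in the gas phase.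

B: And ωB97X-D/6-311+G(d,p), on the same geometries?

A: Here the calculation arrives at a barrier of 50.7 kcal/mol in electronic energy above the reactant at its lowest located minimum at ωB97X-D/6-311+G(d,p)//B3LYP-D3(BJ)/def2-SVP in the gas phase. The two ends of the step stand at a 2.1 kcal/mol reaction energy in electronic energy between the separate, relaxed molecules of the two sides at ωB97X-D/6-311+G(d,p)//B3LYP-D3(BJ)/def2-SVP in the gas phase. Set against B3LYP-D3(BJ)/def2-SVP, ωB97X-D/6-311+G(d,p)//B3LYP-D3(BJ)/def2-SVP raises the barrier, counted from the reactant at its lowest located minimum, by 1.4 kcal/mol, both in electronic energy in the gas phase.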